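Question: for the rearrangement `C1CC1[C@@H:1]([C:4]#[CH:9])[O:8][CH:2]=[CH2:6]>>C1CC1[CH:1]=[C:4]=[CH:9][CH2:6][CH:2]=[O:8]`, how high is the barrier, and how does the number differ from one level of theory to the next when every level uses the same optimised structures?

Answer. One bond has to be made and one broken: C6-C9 forms, and O8-C1 breaks. In the reactant `C1CC1[C@@H:1]([C:4]#[CH:9])[O:8][CH:2]=[CH2:6]`, C1 carries a cyclopropyl ring, the ethynyl group made of C4 and C9, and the ether oxygen O8. O8 in turn is bonded to C2 of a vinyl group whose methylene end is C6. Counting along the chain from C6 through C2, O8, C1 and C4 to C9 gives six atoms, so joining the two ends while cutting the link in the middle shifts every bond between them. C2-O8 rises to a double bond, which gives the aldehyde of the product. C1-C4 rises to a double bond. C6-C2 drops to a single bond. The triple bond C4-C9 is drawn as a double bond in the product, and with C1-C4 it makes up the allene of `C1CC1[CH:1]=[C:4]=[CH:9][CH2:6][CH:2]=[O:8]`. The cyclopropyl ring stays on C1 and takes no part in the bond changes. At the saddle point the reacting atoms form a ring of six atoms.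

Before any energy, the convention: barriers are counted from the reactant at its lowest located minimum; unless something else is named they are given in electronic energy, in the gas phase, at B3LYP-D3(BJ)/def2-SVP. How high does the saddle point lie at the level that found the geometries? The climb comes out as a barrier of 24.6 kcal/mol in electronic energy above the reactant at its lowest located minimum at B3LYP-D3(BJ)/def2-SVP in the gas phase. What does the product side give there? The optimised minima yield a reaction energy of -25.7 kcal/mol in electronic energy between the separate, relaxed molecules of the two sides at B3LYP-D3(BJ)/def2-SVP in the gas phase.

What do the other two levels give as single points on these structures? Taking the level with the triple-zeta basis of the same family as the geometry's, the result is a barrier of 30.0 kcal/mol in electronic energy above the reactant at its lowest located minimum at ωB97M-V/def2-TZVP//B3LYP-D3(BJ)/def2-SVP in the gas phase. As for the shift, set against B3LYP-D3(BJ)/def2-SVP, ωB97M-V/def2-TZVP//B3LYP-D3(BJ)/def2-SVP raises the barrier, counted from the reactant at its lowest located minimum, by 5.4 kcal/mol, both in electronic energy in the gas phase. For the two sides of the step this level has a reaction energy of -22.5 kcal/mol in electronic energy between the separate, relaxed molecules of the two sides at ωB97M-V/def2-TZVP//B3LYP-D3(BJ)/def2-SVP in the gas phase.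

The remaining level gives a barrier of 29.4 kcal/mol in electronic energy above the reactant at its lowest located minimum at ωB97X-D/6-311+G(d,p)//B3LYP-D3(BJ)/def2-SVP in the gas phase. Its value for the two sides is a reaction energy of -25.7 kcal/mol in electronic energy between the separate, relaxed molecules of the two sides at ωB97X-D/6-311+G(d,p)//B3LYP-D3(BJ)/def2-SVP in the gas phase. For the shift of this last level, set against B3LYP-D3(BJ)/def2-SVP, ωB97X-D/6-311+G(d,p)//B3LYP-D3(BJ)/def2-SVP raises the barrier, counted from the reactant at its lowest located minimum, by 4.9 kcal/mol, both in electronic energy in the gas phase.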